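Let me start where the forecaster started. The forecaster saw the structures and the bonds that change. It saw no number from the calculation. I write the reaction down: `C[CH:9]=[C:4](O)O.C=[CH:7][O:2]C>>C=[CH:7][CH:9](C)[C:4](O)(O)[O:2]C`. Partner A is `C=[CH:7][O:2]C`, which bears O2 and C7, and partner B is `C[CH:9]=[C:4](O)O`, which bears C4 and C9.

I read the atoms one at a time. C4 carries two hydroxyl groups and a double bond to C9. C9 carries a methyl group. C7 carries O2 and a double bond to a methylene end. O2 carries a methyl group. Now the changes. Two bonds form: C7-C9 and O2-C4. One bond breaks: C7-O2. C4-C9 drops to a single bond. C7 keeps its double bond to the methylene end. The reacting atoms C7, C9, C4 and O2 form a ring of four atoms at the transition state. That ring is the thing to keep in mind.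

Now I follow the forecaster's reasoning. The forecaster reasoned that a cyclic array of this kind would be geometrically and orbitally awkward. It expected polar character to help somewhat. The forecaster thought that the two hydroxyl groups would push electron density onto C9. It reasoned that C4 could bear positive charge between its oxygens. The forecaster judged that the methoxy oxygen would be a poor leaving group. It judged that substitution at a vinylic centre would be costly. The forecaster concluded that the polar help would only partly offset these costs, and it settled on one figure for the barrier.

The forecaster then turned to the geometry. The forecaster reasoned that C7-C9 should be fairly advanced yet incomplete, since C9 should be a strong nucleophile. It expected C7-O2 to be stretched beyond a normal ether bond and still interacting. The forecaster pictured both bonds roughly midway and a transition state sitting central between the two ends.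

Now I go to the calculation, one item at a time. I take the breaking bond. Partner A starts out with C7-O2 at 1.37 Å at the reactant end of the path. The saddle point then shows C7-O2 at 1.63 Å at the transition state. The forecast of 1.92 Å for C7-O2 was 0.29 Å too long.

Next is the carbon-carbon bond that forms. The optimised structure has C7-C9 at 1.60 Å. The forecast of 2.05 Å for C7-C9 was 0.45 Å too long. Then comes C7-C9 at 1.52 Å at the product end of the path.

One distance remains, the bond from oxygen to the carbon with the hydroxyl groups. I read O2-C4 at 2.17 Å at the transition state and then O2-C4 at 1.40 Å at the product end of the path.

What moves at the saddle point? The structure has a single imaginary frequency of 468i cm-1. I split that motion bond by bond. C7-O2 makes up 62% of the stretching of the three forming and breaking bonds in the imaginary mode. O2-C4 makes up 28% of the stretching of the three forming and breaking bonds in the imaginary mode. C7-C9 makes up 9% of the stretching of the three forming and breaking bonds in the imaginary mode.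

I turn from distances to electrons. The charges are IAO charges and the bond orders are of Wiberg's kind, in the IAO basis, at B3LYP-D3(BJ)/def2-SVP. How far has each bond come? The saddle point carries a bond order of 0.85 for C7-C9 at the transition state, a bond order of 0.21 for O2-C4 and a bond order of 0.62 for C7-O2. The fourth changing bond has a bond order of 1.05 for C4-C9. Now I put these on a common scale. C7-C9 stands at 85% of its change in bond order. O2-C4 stands at 22% of its change in bond order. C7-O2 stands at 40% of its change in bond order. On average the three forming and breaking bonds stand at 49% of their change in bond order. The blind forecast that the transition state would be central holds: this is a central transition state. The sequence comes next. Along the path C7-C9 changes before O2-C4. Along the path C7-C9 changes before C7-O2. The path has a single stage.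

Where does the charge go? Partner B has given up 0.50 e of charge at the transition state, and partner A has taken up 0.50 e of charge at the transition state. I check this atom by atom. Oxygen O2 starts with O2 with a charge of -0.31 e at the reactant end of the path, and the saddle point has O2 with a charge of -0.47 e at the transition state. Carbon C9 starts with C9 with a charge of -0.31 e at the reactant end of the path, and the saddle point has C9 with a charge of -0.15 e at the transition state.

Now the frontier orbitals of the separate partners. Partner A has the HOMO of partner A at -6.1 eV at B3LYP-D3(BJ)/def2-SVP and the LUMO of partner A at 0.7 eV at B3LYP-D3(BJ)/def2-SVP. Partner B has the HOMO of partner B at -5.5 eV at B3LYP-D3(BJ)/def2-SVP and the LUMO of partner B at 0.9 eV at B3LYP-D3(BJ)/def2-SVP. Two gaps can be drawn across the pair. The gap from the HOMO of partner A to the LUMO of partner B at B3LYP-D3(BJ)/def2-SVP, 7.0 eV, is larger than the gap from the HOMO of partner B to the LUMO of partner A at B3LYP-D3(BJ)/def2-SVP, 6.2 eV.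

Energy is the last thing I ask about. Unless something else is named, an energy here is an electronic energy at ωB97M-V/def2-TZVP on geometries from B3LYP-D3(BJ)/def2-SVP in the gas phase, and a barrier is counted from the separated molecules. Bending the two molecules into the saddle-point shape has a price. The electronic distortion energy of partner B at B3LYP-D3(BJ)/def2-SVP in the gas phase, 25.3 kcal/mol, is smaller than that of partner A, 65.9 kcal/mol. The two molecules then meet with an electronic interaction energy of -43.4 kcal/mol between the two distorted partners at the transition state at B3LYP-D3(BJ)/def2-SVP in the gas phase. The 65.9 kcal/mol of electronic energy to distort partner A, the 25.3 kcal/mol of electronic energy to distort partner B and the electronic interaction energy of -43.4 kcal/mol between them add up to the barrier of 47.8 kcal/mol in electronic energy above the separated molecules at B3LYP-D3(BJ)/def2-SVP in the gas phase.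

That is one method, and I want the climb from all three. On the geometries optimised at B3LYP-D3(BJ)/def2-SVP, the saddle point's and those of the minima on both sides, the barrier in electronic energy above the separated molecules in the gas phase comes to 47.8 kcal/mol at B3LYP-D3(BJ)/def2-SVP, 56.8 kcal/mol at M06-2X/def2-TZVP and 53.0 kcal/mol at ωB97M-V/def2-TZVP. The blind forecast of 45.0 kcal/mol for the barrier in electronic energy above the separated molecules at ωB97M-V/def2-TZVP//B3LYP-D3(BJ)/def2-SVP in the gas phase was 8.0 kcal/mol too low.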